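Here is today's problem. Take the step `C[CH2:8][N@@H+:2](C#N)[O-:5]>>C[CH2:8][O:5][NH:2]C#N`, in which an ethyl group changes its place within one molecule. How high is the barrier, and what is the reaction energy? The convention for the answer: what follows is electronic energy at B3LYP-D3/TZVP in the gas phase wherever nothing else is named, with each barrier counted from the reactant as the data set optimised it on its own. The energies are the RGD1 data set's own, at B3LYP-D3/TZVP; the set assigned the saddle point to this reaction with a trained classifier and reports no path followed from it at a DFT level; bond orders and charges are ours, at B3LYP-D3(BJ)/def2-SVP on the data set's geometries. The data set lists this step in the opposite direction: the side told here as the reactant is the one that it lists as the product, and the barrier told here is counted from the data set's own energies of the saddle point and of that side.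

Now the solution, and you begin where you always begin, with the drawn structures. Look at the reactant, `C[CH2:8][N@@H+:2](C#N)[O-:5]`. The nitrogen N2 carries four things: a hydrogen, the cyano group, the oxygen O5 and the methylene carbon C8 of the ethyl group. N2 is drawn with a positive formal charge and O5 with a negative one. Now look at the product, `C[CH2:8][O:5][NH:2]C#N`. The formal charges are gone. N2 keeps its hydrogen, its cyano group and its bond to O5. What has changed? The methylene carbon sits on oxygen. So the bookkeeping is short: C8-N2 breaks, and C8-O5 forms. Two bonds change, and nothing else in the drawing does.

What kind of transition state does that ask for? C8 exchanges one partner for that partner's direct neighbour, so the reacting atoms C8, N2 and O5 make a ring of three atoms. Where does the carbon stand between its two partners? For the saddle point the calculation gives lengths of 1.94 Å for C8-N2 and 2.04 Å for C8-O5 at the transition state.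

Lengths alone do not tell you how much bonding is there, so you turn to bond orders, and you need to know what they mean: the charges are IAO charges and the bond orders are of Wiberg's kind, in the IAO basis, at B3LYP-D3(BJ)/def2-SVP on the data set's geometries. With that settled, the calculation gives a bond order of 0.39 for C8-N2 at the transition state and a bond order of 0.32 for C8-O5. How far has each bond come, counted against its own change between reactant and product? On that question C8-N2 has made 56% of its change in bond order, and C8-O5 has made 28% of its change in bond order. Which of the two has come further, then? At the transition state, C8-O5 is less advanced than C8-N2. And for the pair as a whole, on average the two forming and breaking bonds stand at 42% of their change in bond order at the transition state; in the calculation's classification the saddle point is central.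

You saw formal charges in the reactant and none in the product. Where does the charge sit in the three-atom ring at the saddle point? The calculation puts -0.56 e on O5 at the transition state, -0.11 e on N2 and 0.02 e on C8.

Now you have arrived at the energies. What does it cost to hold a carbon between two neighbouring atoms like this? The calculation gives a 45.4 kcal/mol barrier in electronic energy at B3LYP-D3/TZVP in the gas phase (above the reactant as the data set optimised it on its own). And how do the two sides of the equation compare, the one drawn with formal charges and the one drawn with none? The calculation gives a reaction energy in electronic energy at B3LYP-D3/TZVP in the gas phase (between the molecules of the two sides, each as the data set optimised it on its own) that comes to -30.5 kcal/mol. One question remains: what does the way back cost? For the back reaction the calculation gives a reverse barrier of 75.9 kcal/mol in electronic energy at B3LYP-D3/TZVP in the gas phase (above the product as the data set optimised it on its own).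

In short: a barrier of 45.4 kcal/mol in electronic energy at B3LYP-D3/TZVP in the gas phase (above the reactant as the data set optimised it on its own); a reaction energy of -30.5 kcal/mol in electronic energy at B3LYP-D3/TZVP in the gas phase (between the molecules of the two sides, each as the data set optimised it on its own).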